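On the left of `COc1cccc([C:8]2=[CH:2][C@H:1](C)[S:9](=O)(=O)[CH2:3]2)c1>>COc1cccc([C:8](/[CH:2]=[CH:1]\C)=[CH2:3])c1.O=[S:9]=O`, S9 carries two oxygens and has two carbon neighbours: C1, with a methyl group and one hydrogen, and C3, with two hydrogens. The step drawn here, read from left to right, is a cheletropic loss of sulfur dioxide from a 3-sulfolene to a diene. The starting sulfone is a five-membered ring. That ring holds one carbon-carbon double bond between C8 and C2. C8 carries a benzene ring whose methoxy group stands meta to the link with C8. C2 carries one hydrogen and is bonded to C1. C3 links S9 to C8. C1 is a stereocentre in the drawing, with its configuration given.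

On the right stand two separate molecules. One is sulfur dioxide, `O=[S:9]=O`: S9 with its two oxygens and with no bond to carbon. The other is the open-chain diene `[CH2:3]=[C:8](/[CH:2]=[CH:1]\C)c1cccc(OC)c1`, with a terminal methylene at C3 and the methyl group on C1. As drawn, the methyl group and C8 stand cis across the double bond between C1 and C2, and the stereocentre at C1 is gone.

Two bonds break: C1-S9 breaks, and C3-S9 breaks. No pair of atoms that stands apart on the left is bonded on the right. Within the carbon chain, C2-C8 drops to a single bond, C1-C2 rises to a double bond, and C8-C3 rises to a double bond.

Each reaction energy is taken between the separate, relaxed molecules of the two sides; all energies are electronic energies in the gas phase; the geometries come from B3LYP-D3(BJ)/def2-SVP and stay the same at both levels. For this step the calculation gives a reaction energy of 12.7 kcal/mol at B3LYP-D3(BJ)/def2-SVP and of 20.8 kcal/mol at ωB97M-V/def2-TZVP: the reaction energy shifts by +8.1 kcal/mol. Over 493 counted steps of this class, the shift has its median at +8.8 kcal/mol; +7.6 kcal/mol to +10.1 kcal/mol holds eight of ten; this step is among those counted and lies inside that span. Given a further step of the class, the reaction energy at ωB97M-V/def2-TZVP is estimated as the one at B3LYP-D3(BJ)/def2-SVP plus 8.8 kcal/mol, with a margin of 1.3 kcal/mol (how far the span above reaches from its median); such a margin covers the move from one level to the other and says nothing of the error left at the second. Applied to this step, the rule turns 12.7 kcal/mol into 21.5 kcal/mol (plus 8.8 kcal/mol); at ωB97M-V/def2-TZVP the calculation gives 20.8 kcal/mol; 0.7 kcal/mol apart, inside the margin.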